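The forecaster could see the two structures, the bonds that change, and the level and the medium of the calculation. It could see no number from that calculation: no energy, no length, no bond order.

The step as drawn is `CC(C)[C:4]1=[CH:1][C:9](=O)[C@@H:2]1[Si](C)(C)C>>CC(C)/[C:4]([CH:1]=[C:9]=O)=[CH:2]/[Si](C)(C)C`. The reactant is a four-membered ring. C9 carries the carbonyl oxygen, C2 carries the trimethylsilyl group and one hydrogen, C4 carries the isopropyl group, and C1 carries one hydrogen. C1 and C4 are joined by the ring double bond.

Which bonds change? C9-C2 breaks, and the ring is gone. C4-C2 rises to a double bond, C9-C1 rises to a double bond, and C1-C4 drops to a single bond. The product is an open chain: the isopropyl group and the silyl-bearing carbon C2 sit on C4, and C1 links C4 to the ketene carbon C9, which keeps its oxygen.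

The step drawn here, read from left to right, is an electrocyclic ring opening of a cyclobutenone to a vinylketene.

What would somebody make of this with only the drawings in hand? The forecaster reasoned that the opening would release the four-membered ring but trade a carbon-carbon single bond for a cumulene. The forecaster concluded that the step should be roughly thermoneutral. It expected the transition state to sit near the middle of the path. It pictured the breaking bond as stretched there and the new double bond as unfinished.

How high should the climb be? The forecaster reasoned that the low-lying orbitals on silicon could accept density from the stretching bond. It expected the trimethylsilyl group to lower the barrier somewhat against an unsubstituted ring.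

Now the climb itself. Unless something else is named, an energy here is a free energy (harmonic, 1 M) at ωB97M-V/def2-TZVP on geometries from B3LYP-D3(BJ)/def2-SVP in the gas phase, and a barrier is counted from the reactant at its lowest located minimum. The calculation arrives at a 23.6 kcal/mol barrier in free energy (harmonic, 1 M) above the reactant at its lowest located minimum at ωB97M-V/def2-TZVP//B3LYP-D3(BJ)/def2-SVP in the gas phase. The blind forecast of 25.0 kcal/mol for the barrier in free energy (harmonic, 1 M) above the reactant at its lowest located minimum at ωB97M-V/def2-TZVP//B3LYP-D3(BJ)/def2-SVP in the gas phase was 1.4 kcal/mol too high, which counts as a hit.

What is the balance between the two sides? The computed figure is a reaction energy of 2.0 kcal/mol in free energy (harmonic, 1 M) between the separate, relaxed molecules of the two sides at ωB97M-V/def2-TZVP//B3LYP-D3(BJ)/def2-SVP in the gas phase.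

How far does the breaking bond stretch? Along the path stand a C9-C2 distance of 1.57 Å at the reactant end of the path and a C9-C2 distance of 2.17 Å at the transition state. The forecast of 2.12 Å for C9-C2 was 0.05 Å too short, which counts as a hit.

Where does the charge sit on the two carbons of that bond? Charges are IAO charges and bond orders are Wiberg bond orders in the IAO basis, at B3LYP-D3(BJ)/def2-SVP. C9 bears a charge of 0.38 e on C9 at the reactant end of the path and a charge of 0.40 e on C9 at the transition state. C2 bears a charge of -0.45 e on C2 at the reactant end of the path and a charge of -0.53 e on C2 at the transition state.

How far have the bonds come at the saddle point? The optimised structure shows a C9-C2 bond order of 0.39, and C9-C2 has made 61% of its change in bond order. The other ring bonds show a C9-C1 bond order of 1.36, a C4-C2 bond order of 1.35 and a C1-C4 bond order of 1.36. The path runs in one stage. The blind forecast that the transition state would be central does not hold: this is a late transition state.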